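We begin with what the forecaster could see: the structures and the bonds that change. It could see no number of the calculation. On the board we write `Clc1c(nc(N2CCN(CC2)C)n[c:5]1[Cl:8])NC(C)C.c1[n-:9]ccc1>>C1CN(C)CCN1c1nc(NC(C)C)c([c:5](-[n:9]2cccc2)n1)Cl.[Cl-:8]`. The drawing shows an attack by an anion at a halogen-bearing aromatic carbon. The central ring of the substrate has six atoms, two of them nitrogen. C5 carries Cl8 and has a ring nitrogen as one neighbour, and the ring carbon on its other side carries a chlorine too. The ring also bears an isopropylamino group and a methylpiperazinyl group. N9 carries the formal negative charge of the pyrrolide. In the product C5-N9 is a new bond and C5-Cl8 is lost, and Cl8 stands as chloride.

The forecaster thought that the adjacent ring nitrogen could take up negative charge as N9 adds. It reasoned that the isopropylamino and piperazinyl groups would push electron density into the ring and make it a poor electrophile. The forecaster judged the pyrrolide a soft anion and no aggressive nucleophile. It expected the anion to bind strongly to the substrate through the amino hydrogen or ring hydrogens, the latter mistakenly, since the central ring carries no hydrogen. It reasoned that part of this binding would have to be given up to reach C5. From these costs the forecaster inferred its figure for the barrier. The forecaster thought that the loss of chloride would keep the transition state from being especially late. It reasoned that the weak nucleophile would need to come fairly close before the ring would accept charge. It expected C5-N9 to be clearly longer than a finished bond and C5-Cl8 to be moderately stretched.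

Now to the calculation. The neural network potential OrbMol v2 gave both geometries and energies. Counting starts at the two partners' complex, with gas-phase free energy (low modes treated after Grimme, at 298 K and 1 atm). For the step as drawn, the computation gives a 14.0 kcal/mol barrier. The blind guess of 20.0 kcal/mol for the barrier came out 6.0 kcal/mol too high. The reaction itself comes with a reaction energy of -29.4 kcal/mol from start to end of the path, where the products stay together as one complex. One arrangement and conformer of the partners was followed, and a lower one is not ruled out.

Next come the two changing bonds. Bond orders (Wiberg) and charges stem from GFN2-xTB. Take C5-N9. The product side has C5-N9 of length 1.41 Å at the path's end. The saddle point shows a bond order of 0.37 for C5-N9 at the saddle point beside a C5-N9 distance of 2.03 Å at the saddle. The forecast of 1.85 Å for C5-N9 was 0.18 Å too short.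

Now C5-Cl8. The reactant side has C5-Cl8 of length 1.74 Å at the path's reactant end. The saddle point holds a bond order of 0.91 for C5-Cl8 at the saddle point beside C5-Cl8 of length 1.77 Å in the transition structure. The guess of 2.12 Å for C5-Cl8 proved 0.35 Å too long. The potential imitates ωB97M-V with def2-TZVPD. One shift fitted to DFT on steps of this kind lowered the energy of the saddle point by three tenths of a kcal/mol.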